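A: To the forecaster this would be a double exchange on the two nitrogens of one unit, with the two amidine carbons trading places. The reaction is `[H]/N=[CH:4]/[N:2](C)[NH:7]/[C:5](C)=N/[H]>>[H]/N=[CH:4]/[NH:7][N:2](C)/[C:5](C)=N/[H]`.

B: What can be read off the drawing itself?

A: In the reactant `[H]/N=[CH:4]/[N:2](C)[NH:7]/[C:5](C)=N/[H]`, N2 bears a methyl group and N7 bears a hydrogen. N2-C5 forms and N7-C4 forms. N7-C5 breaks and N2-C4 breaks. The four reacting atoms make a ring of four atoms at the saddle point. The product is `[H]/N=[CH:4]/[NH:7][N:2](C)/[C:5](C)=N/[H]`.

B: How did the forecaster get from there to a barrier?

A: The forecaster pictured both carbons bridging both nitrogens in a compact four-centre arrangement. It reasoned that two strong sigma bonds would have to be weakened at once with few sources of compensation. The forecaster thought that the lone pairs on the nitrogens and the neighbouring double bonds could soften the cost somewhat. The barrier was still expected to be high.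

B: And the look of the transition state?

A: The forecaster judged reactant and product to be near-twins in energy. It reasoned that an exchange symmetric in character should give a central transition state. The two breaking bonds were expected to be stretched alike to partially bonded distances.

B: Then the geometry. What does the saddle point show?

A: The calculation gives N2-C5 at 1.51 Å and N7-C4 at 2.33 Å and N7-C5 at 2.37 Å and N2-C4 at 1.48 Å at the transition state.

B: How do the two breaking bonds stand against each other?

A: In length, N7-C5 at the transition state, 2.37 Å, is longer than N2-C4, 1.48 Å.

B: Before bond orders, say what they are.

A: Here the bond orders are of Wiberg's kind, in the IAO basis and the charges are IAO charges, at B3LYP-D3(BJ)/def2-SVP on the data set's geometries. On the breaking pair, the bond order of N7-C5 at the transition state, 0.08, is smaller than that of N2-C4, 0.90. On the forming pair, the bond order of N7-C4 at the transition state, 0.11, is smaller than that of N2-C5, 0.87.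

B: How far has each bond come?

A: For the bonds to C5: N7-C5 has made 94% of its change in bond order at the transition state, and N2-C5 has made 77% of its change in bond order. For the bonds to C4: N2-C4 has made 24% of its change in bond order, and N7-C4 has made 8% of its change in bond order.

B: And over all four?

A: The calculation finds that on average the four forming and breaking bonds stand at 51% of their change in bond order.

B: Where does the charge sit?

A: The calculation gives a charge of -0.72 e on N7 and a charge of 0.29 e on C5.

B: Now the energies. State the convention.

A: For what comes next, barriers are counted from the reactant as the data set optimised it on its own; unless something else is named they are given in electronic energy, in the gas phase, at B3LYP-D3/TZVP. The energies are the RGD1 data set's own, at B3LYP-D3/TZVP; the set assigned the saddle point to this reaction with a trained classifier and reports no path followed from it at a DFT level; bond orders and charges are ours, at B3LYP-D3(BJ)/def2-SVP on the data set's geometries.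

B: How high is the climb?

A: The calculation gives a 57.8 kcal/mol barrier in electronic energy at B3LYP-D3/TZVP in the gas phase (above the reactant as the data set optimised it on its own).

B: And the two sides against each other?

A: The calculation gives a reaction energy of 1.0 kcal/mol in electronic energy at B3LYP-D3/TZVP in the gas phase (between the molecules of the two sides, each as the data set optimised it on its own). For the way back it gives a reverse barrier of 56.8 kcal/mol in electronic energy at B3LYP-D3/TZVP in the gas phase (above the product as the data set optimised it on its own).

B: Then the verdicts, item by item. The barrier?

A: On the height, the blind forecast of 55.0 kcal/mol for the barrier in electronic energy at B3LYP-D3/TZVP in the gas phase (above the reactant as the data set optimised it on its own) came out 2.8 kcal/mol too low.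

B: The position of the saddle point?

A: On that, the blind forecast that the transition state would be central holds: this is a central transition state.

B: The two breaking bonds?

A: On the bond to C5, the blind forecast of 2.05 Å for N7-C5 at the transition state came out 0.32 Å too short. On the bond to C4, the forecast of 2.05 Å for N2-C4 came out 0.57 Å too long.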